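How high is the barrier in `CN1CCN(C(=O)c2cc3c(F)cccc3[nH]2)C[CH2:5]C1.O=C1c2ccccc2C(=O)[N:8]1[O:4]>>CN1CCN(C(=O)c2cc3c(F)cccc3[nH]2)C[CH:5]C1.O=C1c2ccccc2C(=O)[N:8]1[OH:4]`?

This is a hydrogen atom transfer to the phthalimide N-oxyl radical.

As a synthetic chemist I begin with the drawing. The substrate has a seven-membered ring holding two nitrogens. One nitrogen carries a methyl group, and the other carries an amide carbonyl joined to a fluorinated indole. The amide and the indole are drawn the same on both sides. The action is on the ring carbon C5, which carries two hydrogens, one of them H5. C5 is bonded to two ring methylene groups, and each of those is bonded to one of the nitrogens, so neither nitrogen sits directly on C5. The partner, the phthalimide oxyl, has O4 bonded to N8, and N8 stands between two carbonyl groups.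

The drawing asks for two changes: H5-O4 forms and C5-H5 breaks. On the right, C5 keeps one hydrogen and is drawn as the radical centre, while O4 carries the former H5. N8-O4 is drawn as a single bond on both sides.

That leaves three questions. How far has each of the two bonds at H5 changed at the saddle point? What does N8-O4 do across the step? What does the step cost, and where does it finish?

The left-hand structure has C5-H5 at 1.09 Å at the reactant end. The saddle point shows 1.19 Å for H5-O4 and 1.37 Å for C5-H5. On the right-hand side the new bond comes out with H5-O4 of length 0.99 Å at the product end of the path.

For N8-O4 the calculation finds N8-O4 measuring 1.25 Å at the path's start, then an N8-O4 distance of 1.33 Å in the transition structure, and then an N8-O4 distance of 1.36 Å at the path's product end.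

Now the energy. For the numbers that come next, barriers are counted from the complex of the two partners, as gas-phase free energy (298 K and 1 atm, Grimme's treatment of low modes). Both geometries and energies rest on the neural network potential OrbMol v2. The potential mimics ωB97M-V with def2-TZVPD. Electronic energies were corrected by a small network taught on similar steps at the potential's target DFT level. Taking H5 over to O4 costs a 28.8 kcal/mol barrier. The right-hand side comes in with a 13.7 kcal/mol reaction energy, from one end of the path to the other, with the products still together as one complex. Only one starting conformer and arrangement of the partners was followed. The drawing leaves out a hydrogen bond from the former H5 to a carbonyl oxygen (four bonds from C5), present at the end. The drawing leaves out a hydrogen bond from a hydrogen on nitrogen that stays on its atom to a carbonyl oxygen (two bonds from N8), present at all three points. The correction enters the electronic energy only, and the thermal terms are the potential's own.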